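Which bonds have to be made and broken, named by atom label, in `C=[C:2](O)[CH:4](O)[C-:6]=[NH2+:7]>>C=[C:2](O)/[C:6]([NH2:7])=[CH:4]/O`, and what correction and what margin belong to the barrier of this step? A carbon-carbon bond forms, a carbon-carbon bond breaks, a carbon-carbon single bond becomes a double bond and a carbon-nitrogen double bond becomes a single bond: this step and the other members of its class, steps that start from one molecule, taken from a public data set and computed anew, share this pattern of bonds. The class takes in which changing bonds share an atom and leaves out all else in a structure; in size the members go up to 9 non-hydrogen atoms.

The answer begins at C2-C6, which forms, and C2-C4, which breaks. The reactant is an open chain of seven non-hydrogen atoms in all: four carbons, two oxygens and N7. Its carbon chain starts at a methylene end, which is double-bonded to C2. C2 bears a hydroxyl group and is joined to C4. C4 bears a hydroxyl group and one hydrogen and is joined to C6. C6 bears no hydrogen and carries a formal negative charge. It is double-bonded to N7, which closes the chain and bears two hydrogens and a formal positive charge, and the molecule is neutral overall. At the saddle point C2, C4 and C6 form a three-membered ring, and N7 lies outside it. C6-N7 drops to a single bond, and C6-C4 rises to a double bond. The product carries no formal charges. Its new links are the C2-C6 single bond and the C6-C4 double bond. C6 now bears C2, C4 and the amino group of N7, which has become a branch on the carbon chain, and C4 now stands at the end of that chain, bearing its hydroxyl group and hydrogen.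

One level throughout, B3LYP-D3(BJ)/def2-SVP, geometries and harmonic frequencies included; 298.15 K, an ideal gas at 1 atm; in this class one molecule passes through the saddle point; each barrier is taken from the minimum at the reactant end of the path. To the electronic barrier are added the changes in zero-point energy and thermal enthalpy and the entropy term, which is minus the temperature times the change in entropy. This step has an electronic barrier of 25.8 kcal/mol; in free energy it stands at 24.7 kcal/mol: a correction of -1.1 kcal/mol. Four in five of 114 counted steps of the class show a correction from -2.2 kcal/mol to -0.5 kcal/mol, median -1.3 kcal/mol; this step's correction lies inside that range. A margin of 0.9 kcal/mol around the electronic barrier less 1.3 kcal/mol took in at least four in five of these steps: keep it for a further step. What the median correction gives here, 24.5 kcal/mol, misses the computed 24.7 kcal/mol by 0.2 kcal/mol: inside the margin.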